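`C[C@:9]1(C=O)[O:3][CH2:8]1`

Given C9-H8 to be made and C8-H8 and C9-C8 to be broken in `C[C@:9]1(C=O)[O:3][CH2:8]1>>C[C@H:9](C=O)[O+:3]=[CH-:8]`, what happens at these atoms, and what margin belongs on the barrier of a further step of this sort? Sorted by what happens to the bonds, this step stands with steps that start from one molecule, from two public data sets, recomputed at one level, in which likewise a carbon-hydrogen bond forms, a carbon-carbon bond breaks, a carbon-hydrogen bond breaks and a carbon-oxygen single bond becomes a double bond. Of a structure only the changing bonds, and which of them have an atom in common, decide on membership; 10 non-hydrogen atoms is the largest member's size.

The reactant `C[C@@:9]1(C=O)[CH2:8][O:3]1` is an epoxide: a three-membered ring of C9, O3 and C8. C9 is the substituted ring carbon. Beside its ring bonds to O3 and C8 it bears a methyl group and a formyl group, and it carries no hydrogen. C8 is a methylene carbon, bonded to O3, to C9 and to two hydrogens, of which H8 is the one that moves. O3 is the ring oxygen, and every atom of the reactant is formally neutral.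

H8 is the atom that changes partner: C8-H8 breaks and C9-H8 forms. In the same step C9-C8 breaks, which opens the ring, and C8-O3 rises to a double bond. At the saddle point C9, C8 and H8 form a three-membered ring, and O3 lies outside it. The product `[CH-:8]=[O+:3][C@H:9](C)C=O` is open-chain: C9 now bears the former H8 in place of C8, O3 carries a formal positive charge, and C8, with one hydrogen remaining, carries a formal negative charge.

The two barriers are taken from the minimum at the reactant end of the path; one level serves throughout, B3LYP-D3(BJ)/def2-SVP, for geometries and harmonic frequencies too; free energies are for an ideal gas at 1 atm, 298.15 K; in this class one molecule passes through the saddle point. From electronic to Gibbs free energy a barrier adds three changes: zero-point energy, thermal enthalpy, and entropy times minus the temperature. This step's barrier: 83.2 kcal/mol in electronic energy, 79.7 kcal/mol in free energy; the correction is -3.5 kcal/mol. One molecule keeps its translation and nearly all its rotation: the entropy term alone comes to -0.2 kcal/mol. -4.2 kcal/mol is the median correction over 199 of the class's steps, and -6.1 kcal/mol to -3.2 kcal/mol holds four in five of them; the step told here lies inside that range. Taking 4.2 kcal/mol off the electronic barrier of each of these steps gave the one in free energy to within 1.9 kcal/mol in at least four cases in five: the margin to keep. The rule's answer for this step is 79.0 kcal/mol, the calculated barrier 79.7 kcal/mol; they part by 0.7 kcal/mol: inside the margin.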